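Which bonds have to be made, and which have to change, in `CC[N+:2](=[CH2:6])[O-:1].CC[N:3]=[C:8]=[S:7]>>CC[N:2]1[CH2:6][S:7]/[C:8](=[N:3]/CC)[O:1]1`? Two bonds form, C6-S7 and O1-C8. C6-N2 drops to a single bond, and S7-C8 drops to a single bond as well. As drawn, no pair of bonded atoms comes apart, and N2 and N3 each keep their ethyl group. Every atom of both partners ends up in `CC/[N:3]=[C:8]1\[O:1][N:2](CC)[CH2:6][S:7]1`, whose five-membered ring runs through N2, C6, S7, C8 and O1.

The step drawn here, read from left to right, is a 1,3-dipolar cycloaddition of a nitrone to an isothiocyanate. This way round at the carbon-sulfur double bond is one of several ways in which these two partners could add: at either double bond of the isothiocyanate group, and either way round at each; calculation alone does not settle which way such partners take in an experiment.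

What has to be known before any energy can be read? The level at which the structures were found. The saddle point and the minima on both sides were optimised at B3LYP-D3(BJ)/def2-SVP, and every other level here is a single point on those geometries. Two questions stay open: how high is the barrier, and how far does its number differ from level to level?

The setting, unless another is named: electronic energy, B3LYP-D3(BJ)/def2-SVP, the gas phase, with a barrier measured from the separated molecules.

What does the level of the geometry itself say? The climb to the saddle point comes out as a 7.5 kcal/mol barrier at B3LYP-D3(BJ)/def2-SVP in the gas phase, in electronic energy, above the separated molecules. Can one number be trusted alone? Ask the other levels. The next single point keeps the functional and changes the basis set, and it brings a 12.3 kcal/mol barrier at B3LYP-D3(BJ)/def2-TZVP//B3LYP-D3(BJ)/def2-SVP in the gas phase, in electronic energy, above the separated molecules. What of another functional? The calculation has a 10.0 kcal/mol barrier at PBE0-D3(BJ)/def2-TZVP//B3LYP-D3(BJ)/def2-SVP in the gas phase, in electronic energy, above the separated molecules. Three levels remain, one functional with three basis sets. They open with a 6.8 kcal/mol barrier at M06-2X/6-31G(d)//B3LYP-D3(BJ)/def2-SVP in the gas phase, in electronic energy, above the separated molecules. Next stands a 9.5 kcal/mol barrier at M06-2X/6-311+G(d,p)//B3LYP-D3(BJ)/def2-SVP in the gas phase, in electronic energy, above the separated molecules. The last of the three brings an 11.8 kcal/mol barrier at M06-2X/def2-TZVP//B3LYP-D3(BJ)/def2-SVP in the gas phase, in electronic energy, above the separated molecules.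

And the other end of the path: where does the product lie against the separate partners at each level? The two levels built on the geometry's own functional bring a reaction energy of -14.2 kcal/mol at B3LYP-D3(BJ)/def2-SVP in the gas phase, in electronic energy, between the separate, relaxed molecules of the two sides and a reaction energy of -10.1 kcal/mol at B3LYP-D3(BJ)/def2-TZVP//B3LYP-D3(BJ)/def2-SVP in the gas phase, in electronic energy, between the separate, relaxed molecules of the two sides. The level with the other functional has a reaction energy of -18.7 kcal/mol at PBE0-D3(BJ)/def2-TZVP//B3LYP-D3(BJ)/def2-SVP in the gas phase, in electronic energy, between the separate, relaxed molecules of the two sides. The three remaining levels open with a reaction energy of -23.7 kcal/mol at M06-2X/6-31G(d)//B3LYP-D3(BJ)/def2-SVP in the gas phase, in electronic energy, between the separate, relaxed molecules of the two sides. Their other two values are a reaction energy of -19.2 kcal/mol at M06-2X/6-311+G(d,p)//B3LYP-D3(BJ)/def2-SVP in the gas phase, in electronic energy, between the separate, relaxed molecules of the two sides and a reaction energy of -17.7 kcal/mol at M06-2X/def2-TZVP//B3LYP-D3(BJ)/def2-SVP in the gas phase, in electronic energy, between the separate, relaxed molecules of the two sides.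

One thing is still to be asked of the barriers: how large is each gap to the geometry's own level, taken in the same order? Begin with the basis set: in electronic energy in the gas phase, the change from B3LYP-D3(BJ)/def2-SVP to B3LYP-D3(BJ)/def2-TZVP//B3LYP-D3(BJ)/def2-SVP raises the barrier, counted from the separated molecules, by 4.8 kcal/mol. For the level with the other functional, in electronic energy in the gas phase, the change from B3LYP-D3(BJ)/def2-SVP to PBE0-D3(BJ)/def2-TZVP//B3LYP-D3(BJ)/def2-SVP raises the barrier, counted from the separated molecules, by 2.5 kcal/mol. Among the three remaining levels, in electronic energy in the gas phase, the change from B3LYP-D3(BJ)/def2-SVP to M06-2X/6-31G(d)//B3LYP-D3(BJ)/def2-SVP moves the barrier, counted from the separated molecules, by 0.7 kcal/mol: the two values count as about the same. For the next of them, in electronic energy in the gas phase, the change from B3LYP-D3(BJ)/def2-SVP to M06-2X/6-311+G(d,p)//B3LYP-D3(BJ)/def2-SVP raises the barrier, counted from the separated molecules, by 2.0 kcal/mol. And for the last, in electronic energy in the gas phase, the change from B3LYP-D3(BJ)/def2-SVP to M06-2X/def2-TZVP//B3LYP-D3(BJ)/def2-SVP raises the barrier, counted from the separated molecules, by 4.3 kcal/mol.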